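Question: for the fragmentation `C[C:4]1=[C:8]([O:9][CH3:1])[CH2:3]1>>C[C:4]#[C:8][CH3:3].[O:9]=[CH2:1]`, which bonds change, how far has each come at the saddle point, and how high is the barrier?

The reactant `C[C:4]1=[C:8]([O:9][CH3:1])[CH2:3]1` holds a three-membered carbon ring made of C3, C4 and C8. C4 and C8 share the double bond of that ring, and C3 is its methylene carbon. C4 bears a methyl group. C8 bears a methoxy group through O9, and H1 is one of the hydrogens on the methoxy carbon C1. The products are `C[C:4]#[C:8][CH3:3]` and `[CH2:1]=[O:9]`. Setting the drawings side by side, C3-H1 forms, while C1-H1 breaks, C8-O9 breaks and C3-C4 breaks. C1-O9 rises to a double bond, and C4-C8 rises to a triple bond. The reacting atoms form a ring of six atoms at the transition state.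

The forecaster reasoned that opening the small unsaturated ring and making a carbonyl group should release a great deal of energy. It reasoned that the methyl group on C4 should help the growing alkyne end a little. From this the forecaster expected a barrier below that of an ordinary fragmentation of this hydrogen-transfer kind. It expected no lower value because a carbon-hydrogen bond would have to be loosened and a carbon-oxygen bond broken as well. The forecaster thought that the ring bond C3-C4 should give way readily and would be stretched a good deal at the saddle point. It pictured H1 as still mostly bound to C1, so that C3-C4 would be further along than C1-H1.

The saddle point and the energies are the RGD1 data set's: electronic energies at B3LYP-D3/TZVP in the gas phase, each side as the set optimised it, each molecule on its own. The set assigned the saddle point to this reaction with a trained classifier and reports no path followed from it at a DFT level. Bond orders (Wiberg, IAO basis) and IAO charges are ours, at B3LYP-D3(BJ)/def2-SVP on the set's geometries.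

The optimised saddle point has C3-H1 at 1.49 Å and C1-H1 at 1.28 Å and C8-O9 at 1.70 Å and C3-C4 at 2.35 Å at the transition state. For the ring bond, the forecast of 2.05 Å for C3-C4 was 0.30 Å too short. For the bond that gives up the hydrogen, the forecast of 1.32 Å for C1-H1 was 0.04 Å too long, which counts as a hit.

How far has each bond come? Among the shares of change, C3-C4 stands at 65% of its change in bond order, and C1-H1 stands at 39% of its change in bond order. The blind forecast that C3-C4 would be further along than C1-H1 at the transition state holds: C3-C4 is further along than C1-H1 at the transition state. On the two bonds to the hydrogen: at the transition state, C1-H1 and C3-H1 are about equally far along. The carbon-oxygen cleavage has its own share: C8-O9 stands at 48% of its change in bond order at the transition state. Over the whole set, the four forming and breaking bonds have made 48% of their change in bond order on average, and this is a central transition state.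

How high is the climb? The calculation finds a barrier above the reactant that comes to 55.9 kcal/mol. Set against that number, the blind forecast of 30.0 kcal/mol for the barrier was 25.9 kcal/mol too low. Comparing the two sides yields a reaction energy that comes to -13.6 kcal/mol. For the back reaction there is a reverse barrier above the separate products that comes to 69.5 kcal/mol.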